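Of the two carbon-carbon bonds that join these partners, which is the shorter at the transition state? The step as drawn is `O=C(Nc1cccc(-c2c[nH]c3ncccc23)c1)[CH:9]=[CH2:3].C1[CH:8]=[CH:2][CH:1]=[CH:7]1.FC(F)(F)c1cc(NC(=S)Nc2cc(C(F)(F)F)cc(C(F)(F)F)c2)cc(C(F)(F)F)c1>>O=C(Nc1cccc(-c2c[nH]c3ncccc23)c1)[C@@H:9]1[CH2:3][C@H:8]2C[C@@H:7]1[CH:1]=[CH:2]2.FC(F)(F)c1cc(NC(=S)Nc2cc(C(F)(F)F)cc(C(F)(F)F)c2)cc(C(F)(F)F)c1`. Read left to right, the step is a Diels-Alder reaction of an unsaturated carbonyl compound with a thiourea or squaramide beside it. In the substrate, C9 and C3 make up the alkene: C9 bears the amide carbonyl carbon, and C3 is a methylene end. The amide nitrogen carries a benzene ring with a fused nitrogen heterocycle in the meta position. In the cyclopentadiene, C8-C2 and C1-C7 are the double bonds, C2-C1 is the single bond between them, and a ring methylene carbon links C8 to C7. The diaryl thiourea, with two trifluoromethyl groups on each aryl ring, stands unchanged on both sides of the arrow. Two bonds form, C3-C8 and C9-C7, and no bond breaks. C3-C9 turns into a single bond, as do C8-C2 and C1-C7, while C2-C1 turns into a double bond. What do the two new bonds look like at the saddle point, and what has happened there to the bonds of the alkene and the diene?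

Take the distances now. C9-C7 in the transition state, 2.34 Å, is longer than C3-C8, 2.07 Å. On the product side stand a C3-C8 distance of 1.55 Å at the path's end and a C9-C7 distance of 1.57 Å in the path's last minimum. The bond orders are of Wiberg's kind, by GFN2-xTB. The two new bonds appear as C3-C8 with a bond order of 0.42 in the transition state and C9-C7 with a bond order of 0.25. The alkene bond of the substrate appears as C3-C9 with a bond order of 1.47. The three bonds of the diene unit appear as C8-C2 with a bond order of 1.42, C2-C1 with a bond order of 1.40 and C1-C7 with a bond order of 1.50.

How large is the barrier, and where does the step end? For the energies, gas-phase electronic energy is meant, counted from the starting minimum; at the reactant end the molecules lie together as one complex. The neural network potential OrbMol v2 gave both energies and geometries. The potential approximates ωB97M-V/def2-TZVPD. A small network trained on like steps at the potential's target DFT level corrected both geometries and energies. The computation gives a barrier that comes to 15.4 kcal/mol. The step closes with a reaction energy that comes to -26.3 kcal/mol between the minima at either end, where the products stay together as one complex. One conformer and arrangement of the partners was followed, and a lower one is not ruled out. A hydrogen bond that is not drawn joins a hydrogen on nitrogen of the diaryl thiourea to a carbonyl oxygen at all three points. The drawing leaves out a hydrogen bond from another hydrogen on nitrogen of the diaryl thiourea to a carbonyl oxygen, present at all three points. The carbonyl group on the alkene lies under the diene (endo), and the other approach is not told here.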